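Let us put the drawn structures on the board: `Cc1cn([C@H]2C[C@@H](CO)[C@H]([OH:5])C2)c(=O)[nH]c1=O.CN(C)c1cc[n+:6]([C:1](C)=O)cc1.C[C:9](=O)[O-:8]>>Cc1cn([C@H]2C[C@@H](CO)[C@H]([O:5][C:1](C)=O)C2)c(=O)[nH]c1=O.C[C:9](=O)[OH:8].CN(C)c1cc[n:6]cc1`. What happens here is an acyl transfer from an acyl pyridinium ion to an alcohol, with a carboxylate taking the proton.

We read the drawing slowly. The substrate has its hydroxyl group, O5 with H5, on a five-membered carbon ring, and the neighbouring ring carbon bears a hydroxymethyl group. In the acetyl dimethylaminopyridinium, the acetyl carbon C1 sits on the ring nitrogen N6, which carries the positive charge as drawn. The acetate carries its negative charge on O8, and O8 is bonded to C9. Between the two sides of the arrow, O5-C1 forms, H5-O8 forms, C1-N6 breaks and O5-H5 breaks.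

Before any number goes up, we retell a blind forecast. The forecaster saw the structures, the changing bonds, the method and the questions, and no number. The forecaster reasoned that acetate should act as a general base on the hydroxyl group. The forecaster judged the acetyl pyridinium a very strong electrophile. It thought the departing ring should be an excellent leaving group. The forecaster argued that in the gas phase the reactants should form a tightly bound ion pair. It expected that binding to be partly reorganised, because acetate should sit on the hydroxyl proton while O5 reaches C1. The forecaster concluded that the barrier should stay clear of zero for that reason. The forecaster reasoned that a strong base in the gas phase should pull hard on the proton, so O5-H5 should be stretched at the saddle point with H5 somewhat closer to O5. The forecaster pictured O5-C1 as partial but well developed at the saddle point, since the electrophile should be reactive and the transition state should come fairly early.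

Now we turn to the calculation. Behind the energies and geometries stands OrbMol v2, which is a neural network potential. The potential imitates ωB97M-V with def2-TZVPD. A small network taught on like steps at the potential's target DFT level adjusted the electronic energies and left the geometries unchanged. The zero is the starting minimum, with gas-phase electronic energy; in that minimum the molecules form a single complex.

We compare the two sides of the arrow and have an energy change of -7.7 kcal/mol from one end of the path to the other, with the products still together as one complex. Next comes the height of the step itself, an activation barrier of 11.4 kcal/mol. The blind guess of 12.0 kcal/mol for the barrier was 0.6 kcal/mol too high. Only one starting arrangement and conformer of the partners was followed.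

What does the transition state look like? The bond orders are Wiberg's, from GFN2-xTB. We begin with the bond to the pyridine nitrogen. The reactants have C1-N6 measuring 1.45 Å at the path's reactant end. The saddle point shows a C1-N6 length of 1.52 Å at the saddle point and a C1-N6 bond order of 0.84.

Over on the acetate, the saddle point has H5-O8 measuring 1.04 Å in the transition state and an H5-O8 bond order of 0.68. The product has H5-O8 at 0.97 Å at the end of the path. Within the acetate, the calculation yields a C9-O8 bond order of 1.21 in the transition state.

Now the new ester bond. In the product we find O5-C1 at 1.37 Å in the path's last minimum. The saddle point has an O5-C1 bond order of 0.32 at the saddle point and O5-C1 measuring 2.01 Å in the transition state. The forecast of 1.75 Å for O5-C1 turned out 0.26 Å too short.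

One bond remains on the board, the hydroxyl bond of the substrate. The reactants show O5-H5 at 1.01 Å at the path's reactant end. At the saddle point we see an O5-H5 bond order of 0.16 in the transition state and O5-H5 measuring 1.48 Å at the saddle point. The guess of 1.20 Å for O5-H5 came out 0.28 Å too short. Zero-point energy is left out of the electronic energies, and a hydrogen moves in this step. Not drawn is a hydrogen bond at the start and at the saddle point, from a hydroxyl hydrogen of the substrate that stays on its atom to O5. The path ends with the pyridine off the carbon, and a shallow adduct in between cannot be ruled out at the reference level.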